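Let me look at what is drawn. `C[C@H:4]1[CH:9]=[C:7](OC(C)(C)C)[CH2:6][N:8]=[N:1]1` is a six-membered ring. Its ring atoms are C4, N1, N8, C6, C7 and C9, in that order. C4 carries a methyl group and a hydrogen. C7 carries the tert-butoxy group through its oxygen. C6 is a methylene. C9 has one hydrogen, and a double bond joins it to C7. N1 and N8 are joined by a double bond.

What has to happen? C4-N1 breaks. C6-N8 breaks. N1 and N8 leave as dinitrogen. What stays behind is a diene running over C6, C7, C9 and C4. C4-C9 rises to a double bond. C7-C6 rises to a double bond. C9-C7 drops to a single bond. N1-N8 rises to a triple bond.

The two paths start from one reactant and share all of this. They differ in the C4-C9 double bond that results. One path gives the Z-alkene, `C=C(/C=C\C)OC(C)(C)C`. The other gives the E-alkene, `C=C(/C=C/C)OC(C)(C)C`. Written out, the Z-alkene path is `CC(C)(C)O[C:7]1=[CH:9][C@H:4](C)[N:1]=[N:8][CH2:6]1>>CC(C)(C)O[C:7](/[CH:9]=[CH:4]\C)=[CH2:6].[N:8]#[N:1]` and the E-alkene path is `CC(C)(C)O[C:7]1=[CH:9][C@H:4](C)[N:1]=[N:8][CH2:6]1>>CC(C)(C)O[C:7](/[CH:9]=[CH:4]/C)=[CH2:6].[N:8]#[N:1]`.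

What would one expect from the structures alone? The forecaster reasoned that both paths would break the same bonds with the same electronic push. The forecaster reasoned that the methyl on C4 would be the only difference. The forecaster pictured the hydrogen and the methyl on C4 rotating into the plane of the forming diene. To reach the E-alkene, the methyl would have to rotate outward and the hydrogen inward. To reach the Z-alkene, the methyl would be forced inward, against the hydrogens on C6 and, the forecaster mistakenly thought, the tert-butoxy group on C7, which in fact points outward, away from that methyl. The forecaster argued that this inward methyl would carry a penalty. The forecaster expected that the gap between the barriers would be essentially this penalty. The forecaster expected that the E-alkene path would have the lower barrier. It guessed a size for the gap too.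

Now the barriers. The level is ωB97M-V/def2-TZVP//B3LYP-D3(BJ)/def2-SVP in the gas phase and the energies are given in electronic energy, unless something else is named; a barrier is counted from the reactant at its lowest located minimum. The blind forecast that the E-alkene path would have the lower barrier holds: the barrier in electronic energy above the reactant at its lowest located minimum at ωB97M-V/def2-TZVP//B3LYP-D3(BJ)/def2-SVP in the gas phase on the Z-alkene path, 16.8 kcal/mol, is higher than that on the E-alkene path, 11.8 kcal/mol. The blind forecast of 4.0 kcal/mol for the gap by which the E-alkene path would lie below the other, both barriers taken in electronic energy above the reactant at its lowest located minimum at ωB97M-V/def2-TZVP//B3LYP-D3(BJ)/def2-SVP in the gas phase, came out 1.0 kcal/mol too small, which counts as a hit.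

I commit to the verdict. The E-alkene path is favoured over the Z-alkene path, of the paths computed, and the barrier in electronic energy above the reactant at its lowest located minimum at ωB97M-V/def2-TZVP//B3LYP-D3(BJ)/def2-SVP in the gas phase of the Z-alkene path lies 5.0 kcal/mol above that of the E-alkene path.

One more pair of barriers belongs here. The barrier in electronic energy above the reactant at its lowest located minimum at B3LYP-D3(BJ)/def2-SVP in the gas phase on the E-alkene path, 9.4 kcal/mol, is lower than that on the Z-alkene path, 13.6 kcal/mol.

Next, the products. The reaction energy in electronic energy between the separate, relaxed molecules of the two sides at ωB97M-V/def2-TZVP//B3LYP-D3(BJ)/def2-SVP in the gas phase on the E-alkene path, -37.8 kcal/mol, is lower than that on the Z-alkene path, -34.7 kcal/mol.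

Now I go to the saddle points. Bond orders are Wiberg bond orders in the IAO basis, at B3LYP-D3(BJ)/def2-SVP. On the Z-alkene path, the saddle point shows 1.82 Å for C4-N1 and 1.89 Å for C6-N8 at the Z-alkene transition state. At the Z-alkene transition state, C6-N8 and C4-N1 are about equally far along. On the E-alkene path, I find 1.84 Å for C4-N1 and 1.82 Å for C6-N8 at the E-alkene transition state. C4-N1 and C6-N8 are about equally far along at the E-alkene transition state.

I take the bonds one at a time, starting with C4-N1. The two paths are about the same in the C4-N1 distance and the share of its change in bond order that C4-N1 has made, all at the transition state.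

The bond left to compare is C6-N8. The share of its change in bond order that C6-N8 has made at the E-alkene transition state, 37%, is smaller than that at the Z-alkene transition state, 43%. C6-N8 at the Z-alkene transition state, 1.89 Å, is longer than that bond at the E-alkene transition state, 1.82 Å.

Does the C6-N8 distance at the transition state go along with the barrier?

In this pair the lower barrier in electronic energy above the reactant at its lowest located minimum at ωB97M-V/def2-TZVP//B3LYP-D3(BJ)/def2-SVP in the gas phase goes with the shorter C6-N8 distance at the transition state.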